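How high is the barrier of the step `O=C(C(F)(F)F)[C:1](=[CH2:3])[CH2:8][O:5][C:2]#[N:9]>>O=C(C(F)(F)F)[C:1]([CH2:3][N:9]=[C:2]=[O:5])=[CH2:8]`, how long are the two changing bonds at its transition state, and does that transition state lie early?

On seeing the two structures the forecaster thought that the product should lie well below the reactant, because a cumulated heteroallene with a carbon-oxygen double bond should be much more stable than a cyanate ester.

As drawn, from left to right, this step is a [3,3]-sigmatropic rearrangement of an allylic cyanate or thiocyanate to an isocyanate or isothiocyanate.

The drawn structures fix the bookkeeping. In the reactant the methylene end C3 is double-bonded to C1, and C1 also bears the trifluoroacetyl group and C8. C8 is joined to O5, O5 is joined to C2, and C2 closes the chain with a triple bond to N9. The bond O5-C8 breaks and the new bond N9-C3 forms. C1-C3 drops to a single bond, while C1-C8 rises to a double bond. C2-O5 also rises to a double bond, while N9-C2 drops from a triple to a double bond. The product therefore has C3 joined to N9, N9 joined to C2, and C8 as the new methylene end on C1. At the transition state the reacting atoms C3, C1, C8, O5, C2 and N9 form a ring of six atoms.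

The forecaster inferred that the transition state should lie early and resemble the reactant, since a strongly downhill path should give a reactant-like saddle point. The forecaster reasoned that the trifluoroacetyl group on C1 would withdraw electron density from the alkene and make C3 slightly less nucleophilic toward N9, but was probably mistaken to cast C3 as the nucleophile, since C3 is the electrophilic β carbon of an enone. It judged that this effect on the barrier should be small, since the shift should be nearly synchronous and should separate charge only weakly. For the geometry, O5-C8 was expected to be only moderately stretched at the saddle point. N9-C3 should still be considerably longer than O5-C8 there, as a reactant-like structure would require.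

Now the energies. The level is ωB97M-V/def2-TZVP//B3LYP-D3(BJ)/def2-SVP in the gas phase, the energies are given in electronic energy and a barrier is counted from the minimum at the reactant end of the path, unless something else is named. The step as a whole carries a -25.0 kcal/mol reaction energy in electronic energy between the minima at the two ends of the path at ωB97M-V/def2-TZVP//B3LYP-D3(BJ)/def2-SVP in the gas phase. For the climb from the reactant, the calculation gives a barrier of 18.6 kcal/mol in electronic energy above the minimum at the reactant end of the path at ωB97M-V/def2-TZVP//B3LYP-D3(BJ)/def2-SVP in the gas phase. The blind forecast of 23.0 kcal/mol for the barrier in electronic energy above the minimum at the reactant end of the path at ωB97M-V/def2-TZVP//B3LYP-D3(BJ)/def2-SVP in the gas phase lies 4.4 kcal/mol over the calculated value.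

Next is the geometry of the saddle point, which has a single imaginary frequency of 356i cm-1. O5-C8 makes up 55% of the stretching of the two forming and breaking bonds in the imaginary mode, and N9-C3 makes up 45% of the stretching of the two forming and breaking bonds in the imaginary mode. The scale for the two bonds comes from O5-C8 measuring 1.47 Å at the reactant end of the path and N9-C3 measuring 1.44 Å at the product end of the path. The breaking bond appears in the optimised structure with O5-C8 measuring 1.94 Å at the transition state. The forecast of 1.95 Å for O5-C8 is 0.01 Å longer than the calculated value and counts as a hit. For the forming bond the computed structure has N9-C3 measuring 2.27 Å. The forecast of 2.25 Å for N9-C3 is 0.02 Å shorter than the calculated value and counts as a hit.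

What remains is how far the bonding has travelled. Bond orders are Wiberg bond orders in the IAO basis and charges are IAO charges, at B3LYP-D3(BJ)/def2-SVP. The two bonds that are drawn as forming and breaking appear with an O5-C8 bond order of 0.41 at the transition state and an N9-C3 bond order of 0.24. On the oxygen and nitrogen side of the ring stand a C2-O5 bond order of 1.50 and an N9-C2 bond order of 2.37. On the allyl side stand a C8-C1 bond order of 1.32 and a C1-C3 bond order of 1.49. O5-C8 has made 53% of its change in bond order, and N9-C3 has made 24% of its change in bond order. O5-C8 is further along than N9-C3 at the transition state. By these bond orders the shift is less synchronous than the forecaster expected. On average the two forming and breaking bonds stand at 38% of their change in bond order at the transition state. The blind forecast that the transition state would be early holds: this is an early transition state.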